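A: Start with the bonds to be made and broken in `COC[CH2:2][C:6](C)(C)[Se@@:4](C)=[O:1]>>COC[CH:2]=[C:6](C)C.C[Se:4][OH:1]`: H2-O1 forms, H2-C2 breaks and C6-Se4 breaks.

B: How are those atoms connected in the reactant?

A: Read `COC[CH2:2][C:6](C)(C)[Se@@:4](C)=[O:1]` along the chain. O1 is double-bonded to Se4, Se4 is bonded to C6, and C6 is bonded to C2. C2 carries H2 and a methoxymethyl group, C6 carries two methyl groups, and Se4 carries one.

B: And what comes out on the right?

A: Two molecules. One is `COC[CH:2]=[C:6](C)C`, with C2 and C6 joined by a double bond. The other is `C[Se:4][OH:1]`, where the former H2 stands on O1 and O1 stands on Se4.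

B: So C2-C6 gains double-bond character in the same step?

A: As drawn, yes, and Se4-O1 drops from a double bond to a single bond. The step drawn here, read from left to right, is a selenoxide syn elimination.

B: Where was the saddle point located, and what do the other levels rest on?

A: The saddle point and the minima on both sides were optimised at B3LYP-D3(BJ)/def2-SVP, and every other level in this discussion is a single point on those structures.

B: Then three questions are open. How high is the saddle point above the reactant, what is the reaction energy between the separate molecules, and how far do these numbers differ from level to level?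

A: What follows is electronic energy at B3LYP-D3(BJ)/def2-SVP in the gas phase, with each barrier counted from the reactant at its lowest located minimum, wherever nothing else is named. The calculation finds a 16.5 kcal/mol barrier at B3LYP-D3(BJ)/def2-SVP in the gas phase, in electronic energy, above the reactant at its lowest located minimum. Beside it stands a reaction energy of 5.4 kcal/mol at B3LYP-D3(BJ)/def2-SVP in the gas phase, in electronic energy, between the separate, relaxed molecules of the two sides.

B: Which level comes next?

A: The one that shares its basis set with the level of the geometry. It gives an 18.5 kcal/mol barrier at PBE0-D3(BJ)/def2-SVP//B3LYP-D3(BJ)/def2-SVP in the gas phase, in electronic energy, above the reactant at its lowest located minimum. For the step overall, its figure is a reaction energy of 8.3 kcal/mol at PBE0-D3(BJ)/def2-SVP//B3LYP-D3(BJ)/def2-SVP in the gas phase, in electronic energy, between the separate, relaxed molecules of the two sides. In electronic energy in the gas phase, the change from B3LYP-D3(BJ)/def2-SVP to PBE0-D3(BJ)/def2-SVP//B3LYP-D3(BJ)/def2-SVP raises the barrier, counted from the reactant at its lowest located minimum, by 2.0 kcal/mol.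

B: That leaves the two levels that share the other basis set. Take ωB97X-D/def2-TZVP first.

A: On the same geometries, the calculation gives a 24.5 kcal/mol barrier at ωB97X-D/def2-TZVP//B3LYP-D3(BJ)/def2-SVP in the gas phase, in electronic energy, above the reactant at its lowest located minimum. Its companion figure for the step overall is a reaction energy of 2.9 kcal/mol at ωB97X-D/def2-TZVP//B3LYP-D3(BJ)/def2-SVP in the gas phase, in electronic energy, between the separate, relaxed molecules of the two sides. In electronic energy in the gas phase, the change from B3LYP-D3(BJ)/def2-SVP to ωB97X-D/def2-TZVP//B3LYP-D3(BJ)/def2-SVP raises the barrier, counted from the reactant at its lowest located minimum, by 8.0 kcal/mol.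

B: And ωB97M-V/def2-TZVP?

A: Here the saddle point carries a 25.2 kcal/mol barrier at ωB97M-V/def2-TZVP//B3LYP-D3(BJ)/def2-SVP in the gas phase, in electronic energy, above the reactant at its lowest located minimum. The two sides of the step come with a reaction energy of 3.3 kcal/mol at ωB97M-V/def2-TZVP//B3LYP-D3(BJ)/def2-SVP in the gas phase, in electronic energy, between the separate, relaxed molecules of the two sides. In electronic energy in the gas phase, the change from B3LYP-D3(BJ)/def2-SVP to ωB97M-V/def2-TZVP//B3LYP-D3(BJ)/def2-SVP raises the barrier, counted from the reactant at its lowest located minimum, by 8.7 kcal/mol.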